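`C#[C:3]/[C:4](=[CH:2]/O)[NH2:9]`

On C4 of the reactant sit an ethynyl group, attached through its inner carbon C3, and an amino group with N9 as its nitrogen; C2, the partner of C4 in the carbon-carbon double bond, carries a hydroxyl group and one hydrogen: `C#[C:3]/[C:4](=[CH:2]/O)[NH2:9]>>C#[C:3][CH:2](O)[C-:4]=[NH2+:9]`. The steps of one class all share one pattern of changing bonds between the same elements; in this step a carbon-carbon bond forms, a carbon-carbon bond breaks, a carbon-nitrogen single bond becomes a double bond and a carbon-carbon double bond becomes a single bond; the members are steps that start from one molecule, taken from a public data set and computed anew. In the steps of one class the same bonds change and the same ones share an atom; the members have at most 10 non-hydrogen atoms.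

The reactant is a neutral open-chain molecule, and C4 bears no hydrogen: its three neighbours are C2, C3 and N9. The hydroxyl group makes C2 the enol carbon of the drawing, and the amino group stands on the other end of the same double bond. Of the four labelled atoms, C3 is the one that changes its carbon partner. C4-C3 breaks and C2-C3 forms, which places the ethynyl group on the neighbouring carbon. C4-C2 drops to a single bond, and C4-N9 rises to a double bond. At the saddle point C2, C3 and C4 form a three-membered ring, and N9 lies outside that ring. In the product C2 is a saturated carbon that bears the ethynyl group beside its hydroxyl group and its hydrogen. C4 now carries a formal negative charge and has two neighbours, C2 and N9. N9 carries a formal positive charge, on adjacent atoms in a molecule that stays neutral overall.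

Both barriers count from the minimum at the reactant end of the path, at B3LYP-D3(BJ)/def2-SVP, with geometries and harmonic frequencies of that level, as an ideal gas at 298.15 K and 1 atm; in this class one molecule passes through the saddle point. The Gibbs free energy of activation is the electronic barrier plus the changes in zero-point energy and thermal enthalpy, plus the entropy term, which is minus the temperature times the change in entropy. This step's barrier: 61.8 kcal/mol in electronic energy, 60.5 kcal/mol in free energy; the correction is -1.3 kcal/mol. -1.6 kcal/mol is the median correction over 110 of the class's steps, and -2.5 kcal/mol to -0.8 kcal/mol holds four in five of them; the step told here lies inside that range. With only the electronic barrier of a further step in hand: take off 1.6 kcal/mol, keep 0.9 kcal/mol as margin; at least four of five counted steps lay inside. Applied here the rule yields 60.2 kcal/mol, the calculation 60.5 kcal/mol; that leaves 0.3 kcal/mol, which is inside the margin.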